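I start with the drawing: `C/[N:6]=[N+:8](\C)[N-:7]c1ccc(F)cc1.Br[C:2]#[CH:4]>>C[N:6]1[N:8](C)[N:7](c2ccc(F)cc2)[C:2](Br)=[CH:4]1`. N6 carries a methyl group. N8 carries the other methyl group and the positive formal charge. N7 carries the negative formal charge and a phenyl ring with fluorine para to N7. On the other partner, C2 carries the bromine and C4 carries a hydrogen.

Now the connections. Two bonds must form: N6-C4 and N7-C2. N6-N8 drops to a single bond. The triple bond C4-C2 becomes a double bond in the drawn product, `C[N:6]1[CH:4]=[C:2](Br)[N:7](c2ccc(F)cc2)[N:8]1C`, a five-membered ring with the bromine on the carbon next to N7.

As drawn, from left to right, this step is a 1,3-dipolar cycloaddition of an azimine to an alkyne.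

At the saddle point the reacting atoms form a ring of five atoms. I fix where that structure comes from: the saddle point and the minima on both sides were optimised at B3LYP-D3(BJ)/def2-SVP, in the gas phase. Every other level is a single point on those structures. So I have open questions. How high is the barrier at the level of the optimisation? What does each other level give? In which direction does each one shift it, and by how much?

Now I need an energy. Barriers are counted from the separated molecules; unless something else is named they are given in electronic energy, in the gas phase, at B3LYP-D3(BJ)/def2-SVP. For this saddle point the calculation finds a barrier of 11.2 kcal/mol in electronic energy above the separated molecules at B3LYP-D3(BJ)/def2-SVP in the gas phase.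

I take the other levels one at a time. I begin with the level that changes the basis set alone. There I write down a barrier of 9.8 kcal/mol in electronic energy above the separated molecules at B3LYP-D3(BJ)/6-31G(d)//B3LYP-D3(BJ)/def2-SVP in the gas phase. Next comes the level that changes both functional and basis set. It gives a barrier of 13.6 kcal/mol in electronic energy above the separated molecules at PBE0-D3(BJ)/def2-TZVP//B3LYP-D3(BJ)/def2-SVP in the gas phase. The remaining level keeps the basis set of the optimisation and changes the functional. Here I get a barrier of 14.2 kcal/mol in electronic energy above the separated molecules at ωB97X-D/def2-SVP//B3LYP-D3(BJ)/def2-SVP in the gas phase.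

Now the whole step, product against reactants. I start from a reaction energy in electronic energy between the separate, relaxed molecules of the two sides at B3LYP-D3(BJ)/def2-SVP in the gas phase that comes to -57.5 kcal/mol. Beside it I set a reaction energy in electronic energy between the separate, relaxed molecules of the two sides at B3LYP-D3(BJ)/6-31G(d)//B3LYP-D3(BJ)/def2-SVP in the gas phase that comes to -58.2 kcal/mol. Then comes a reaction energy in electronic energy between the separate, relaxed molecules of the two sides at PBE0-D3(BJ)/def2-TZVP//B3LYP-D3(BJ)/def2-SVP in the gas phase that comes to -58.9 kcal/mol. I close this list with a reaction energy in electronic energy between the separate, relaxed molecules of the two sides at ωB97X-D/def2-SVP//B3LYP-D3(BJ)/def2-SVP in the gas phase that comes to -64.1 kcal/mol.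

Back to the barrier, for the shifts, in the same order of levels. I begin again with the basis set change: going from B3LYP-D3(BJ)/def2-SVP to B3LYP-D3(BJ)/6-31G(d)//B3LYP-D3(BJ)/def2-SVP, in electronic energy in the gas phase, lowers the barrier, counted from the separated molecules, by 1.4 kcal/mol. I move on to the change of both functional and basis set: going from B3LYP-D3(BJ)/def2-SVP to PBE0-D3(BJ)/def2-TZVP//B3LYP-D3(BJ)/def2-SVP, in electronic energy in the gas phase, raises the barrier, counted from the separated molecules, by 2.4 kcal/mol. That leaves the change of functional: going from B3LYP-D3(BJ)/def2-SVP to ωB97X-D/def2-SVP//B3LYP-D3(BJ)/def2-SVP, in electronic energy in the gas phase, raises the barrier, counted from the separated molecules, by 3.0 kcal/mol.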